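`O=c1o[cH:1][c:5](-c2ccccc2)[cH:8][cH:7]1.FC(F)(F)[C:2]#[CH:6]`

A phenyl group on C5 and a trifluoromethyl group on C2 are the substituents that stand on the reacting carbons in `O=c1o[cH:1][c:5](-c2ccccc2)[cH:8][cH:7]1.FC(F)(F)[C:2]#[CH:6]>>O=C1O[C@@H:1]2[C:5](c3ccccc3)=[CH:8][C@H:7]1[CH:6]=[C:2]2C(F)(F)F`. The step drawn here, read from left to right, is a Diels-Alder reaction of a 2-pyrone with an alkyne. The pyrone is a six-membered ring of five carbons and one oxygen, with a carbonyl carbon between that ring oxygen and C7. C1 stands on the other side of the ring oxygen and carries a hydrogen; C5, its neighbour, carries the phenyl group; C8 and C7 each carry a hydrogen. Written with localised bonds, the ring has a double bond C1-C5 and a double bond C7-C8, joined by the single bond C8-C5. The carbons C1, C5, C8 and C7 make up the diene, and its two ends are C1 and C7. The partner is a terminal alkyne: C6 carries a hydrogen, C2 carries the trifluoromethyl group, and a triple bond C6-C2 joins them. Two bonds form, both between the two molecules: C7-C6 links the ring carbon next to the carbonyl carbon to the alkyne carbon that carries hydrogen, and C1-C2 links the ring carbon next to the ring oxygen to the alkyne carbon that carries the trifluoromethyl group. No bond breaks. In the same step C1-C5 drops to a single bond, C7-C8 drops to a single bond, C8-C5 rises to a double bond, and C6-C2 drops to a double bond. The product is bicyclic: C1 and C7 are bridgeheads linked by three two-atom bridges, namely the ring oxygen with the carbonyl carbon, C5 with C8, and C2 with C6. On geometries from B3LYP-D3(BJ)/def2-SVP throughout: electronic energies in the gas phase, with barriers from the separated molecules. This step's barrier is 18.0 kcal/mol at M06-2X/def2-TZVP and 17.2 kcal/mol at ωB97M-V/def2-TZVP: it moves by -0.8 kcal/mol. Of its class 30 steps are computed alike: for them that move has a median of -0.6 kcal/mol, and eight of ten lie between -1.0 kcal/mol and -0.2 kcal/mol: this step lies inside that span. Add the class's median to a barrier at M06-2X/def2-TZVP: in eight of ten or more of these steps the sum lay within 0.4 kcal/mol of the barrier at ωB97M-V/def2-TZVP; on a next step of the class allow for as much. For this step too the sum came within the allowance: 17.4 kcal/mol, 0.2 kcal/mol from its barrier at ωB97M-V/def2-TZVP; with nothing added the two barriers lie 0.8 kcal/mol apart; this step is one of the 30 steps counted.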